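Bonds to make in `COC(=O)[CH:2]=[N+:8]=[N-:7].O=S(=O)(c1ccc(Cl)cc1)[C:3]#[N:1]>>COC(=O)[C@H:2]1[N:8]=[N:7][N:1]=[C:3]1S(=O)(=O)c1ccc(Cl)cc1`: C2-C3 and N7-N1. The step drawn here, read from left to right, is a 1,3-dipolar cycloaddition of a diazo compound to a cyano group.

On the left sit two separate molecules. One is methyl diazoacetate: C2 carries one hydrogen and a methyl ester group and is double-bonded to N8, which has the formal plus charge and is double-bonded to N7, the end nitrogen with the formal minus charge. The other is a sulfonyl cyanide: C3 is triple-bonded to N1 and singly bonded to the sulfur of a sulfonyl group. That sulfur also holds two oxygens and a benzene ring with chlorine para to the sulfur.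

On the right stands one neutral molecule, a five-membered ring of two carbons and three nitrogens, running C2, N8, N7, N1, C3 and closed by the new bond C2-C3. The new bond N7-N1 joins the end nitrogen of the diazo unit to the nitrogen of the cyano group. C2-N8 drops to a single bond. C3-N1 is a triple bond on the left and a double bond on the right. N8 and N7 carry no formal charge in the ring, and a double bond links them. C2 now has four different neighbours, namely hydrogen, the ester carbon, N8 and C3, and the drawing gives it a defined configuration. C3 has three neighbours: N1, C2 and the sulfur.

A reaction energy is the difference between the separate, relaxed molecules of the two sides; both levels are run on one set of geometries, from B3LYP-D3(BJ)/def2-SVP; the comparison is of electronic energies in the gas phase. The reaction energy of this step is -4.6 kcal/mol at B3LYP/def2-SVP, -13.3 kcal/mol at B3LYP-D3(BJ)/def2-SVP; that is a shift of -8.7 kcal/mol. Among the 64 steps counted for this class, the median shift is -6.6 kcal/mol and eight of ten fall between -8.6 kcal/mol and -5.0 kcal/mol; this step, one of those counted, lies under that span. On a further step of the class, its reaction energy at B3LYP/def2-SVP less 6.6 kcal/mol stands for the one at B3LYP-D3(BJ)/def2-SVP, usually to within 2.0 kcal/mol, as far as that span reaches from the median; the margin tells how well the one level can stand in for the other in this class, not how accurate either is. Applied to this step, the rule turns -4.6 kcal/mol into -11.2 kcal/mol (less 6.6 kcal/mol), against -13.3 kcal/mol at B3LYP-D3(BJ)/def2-SVP, 2.1 kcal/mol away, outside the margin; if the 6.6 kcal/mol is left out, the gap comes to 8.7 kcal/mol.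

How often such an estimate holds was counted on some computed cases of the class; for further cases it may hold less often.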